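`CC(C)C/[C:4]([CH:3]=[CH2:7])=[CH:5]/[CH:1]=[C:2]=O`

One bond has to be made, C2-C7, and none has to be broken outright. The other changes are changes of order. C3-C7, C5-C4 and C2-C1 each drop to a single bond. C1-C5 and C4-C3 each rise to a double bond.

The reaction, with these labels on the reacting atoms, is `CC(C)C/[C:4]([CH:3]=[CH2:7])=[CH:5]/[CH:1]=[C:2]=O>>CC(C)C[C:4]1=[CH:3][CH2:7][C:2](=O)[CH:1]=[CH:5]1`. As drawn, from left to right, this step is a six-electron ring closure of a dienylketene to a cyclohexa-2,4-dienone.

Read the left side atom by atom. C4 carries the branched alkyl chain, a vinyl group made of C3 and C7, and a double bond to C5. From C5 a single bond runs to C1, and C1 is the ketene carbon joined to C2, which bears the oxygen. C7 is the methylene end of the vinyl group, and C2 is the far end of the ketene, so joining the two closes a ring through C1, C5, C4 and C3. The product is a six-membered ring. In it the oxygen stays on C2 as a ketone, the alkyl chain stays on C4, and C7 has become a methylene group inside the ring.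

That leaves several things open. Does an intermediate lie between the two ends of the path? Where does the transition state lie? How high is the climb to it? And where along the way does the new bond stand?

The question of an intermediate can be settled at once. The path runs in one stage.

Two conventions are needed for everything that comes next. Here energies are given in electronic energy at B3LYP-D3(BJ)/def2-SVP in the gas phase, unless something else is named, and a barrier is counted from the minimum at the reactant end of the path. Throughout, bond orders are Wiberg bond orders in the IAO basis.

Now to the saddle point itself. Where is it placed? The transition state lies at 37% of the stretch of the path in which the bonds change. Judged by how far the bond changes have come, the transition state is early.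

What is there to look at in the molecule at this point? The atoms to watch are C2 and C7, the pair that has to end up bonded: at 37% of the stretch of the path in which the bonds change the electronic energy at B3LYP-D3(BJ)/def2-SVP in the gas phase is 6.0 kcal/mol above the minimum at the reactant end of the path, with C2-C7 at 2.21 Å (bond order 0.28).

How high is that saddle point, then? The calculation gives a barrier of 6.0 kcal/mol in electronic energy above the minimum at the reactant end of the path at B3LYP-D3(BJ)/def2-SVP in the gas phase, and beside it a barrier of 9.4 kcal/mol in electronic energy above the minimum at the reactant end of the path at ωB97M-V/def2-TZVP//B3LYP-D3(BJ)/def2-SVP in the gas phase.

Where along the stretch does C2-C7 reach the middle of its change? C2-C7 is half changed at 54% of the stretch of the path in which the bonds change.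

Then the new bond C2-C7 comes into view once more, now on the far side of that middle: at 94% of the stretch of the path in which the bonds change the electronic energy at B3LYP-D3(BJ)/def2-SVP in the gas phase is 20.8 kcal/mol below the minimum at the reactant end of the path, with C2-C7 at 1.66 Å (bond order 0.89).

At 94% of that stretch the path is not yet at its end: the energy there lies 10.4 kcal/mol above the minimum at the product end of the path. The step has a reaction energy in electronic energy between the minima at the two ends of the path at B3LYP-D3(BJ)/def2-SVP in the gas phase that comes to -31.2 kcal/mol.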